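Student: How high does the barrier come out when the aminooxy oxygen shifts to the chain's terminal carbon while a three-membered ring closes, and what does the saddle point look like?

Tutor: Let me begin with someone who saw only the structures. The forecaster thought that this would not be a ring closure with good orbital overlap. It reasoned that the chain would have to curl tightly for the oxygen shift and the ring closure to go in one step. The forecaster judged the reactant to be a conjugated dienol at ease, and it judged the small unsaturated ring of the product to be costly in energy. The step should therefore be strongly uphill in its view, and the barrier was expected to be very high. The forecaster argued that the hydroxyl group would steady positive character growing on the enol carbon, and it thought the aminooxy group would be a fair leaving group. From the uphill energy the forecaster concluded that the transition state should be late, with the new ring expected to be almost closed and the old carbon-oxygen bond expected to be almost gone. It guessed alike stretched lengths for these two bonds.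

Now the drawings themselves. The reactant is `N[O:4]/[C:9](O)=C\[CH:5]=[CH2:6]` and the product is `N[O:4][CH2:6][C@@H:5]1C=[C:9]1O`. In the reactant O4 is bonded to C9, which also carries the hydroxyl group. In the product O4 is bonded to C6, and C9 and C5 are members of a three-membered ring. Between the two pictures C9-C5 forms, C6-O4 forms and C9-O4 breaks. The double bond C5-C6 drops to a single bond. The reacting atoms O4, C9, C5 and C6 form a ring of four atoms at the transition state.

What are the distances in that ring? The calculation gives 1.90 Å for C9-C5 and 1.94 Å for C6-O4 and 2.16 Å for C9-O4 at the transition state. Of the two bonds to oxygen, C6-O4 at the transition state, 1.94 Å, is shorter than C9-O4, 2.16 Å.

How far has each bond come? A word on definitions is needed here: charges are IAO charges and bond orders are Wiberg bond orders in the IAO basis, at B3LYP-D3(BJ)/def2-SVP on the data set's geometries. The calculation finds that C9-O4 has made 73% of its change in bond order at the transition state, while C9-C5 has made 48% of its change in bond order and C6-O4 has made 47% of its change in bond order. For the two forming bonds, the bond order of C9-C5 at the transition state, 0.46, and that of C6-O4, 0.45, are about the same. The breaking bond keeps a bond order of 0.28 for C9-O4 at the transition state, and the former double bond shows a bond order of 1.40 for C5-C6. On average, the three forming and breaking bonds have made 56% of their change in bond order on average, and the calculation gives a synchronicity of 0.85 at the transition state. The charges answer the question of polarity: the calculation gives a charge of 0.32 e on C9 at the transition state and a charge of -0.44 e on O4.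

Now the energies, and the convention for them: barriers are counted from the reactant as the data set optimised it on its own; unless something else is named they are given in electronic energy, in the gas phase, at B3LYP-D3/TZVP. The energies are the RGD1 data set's own, at B3LYP-D3/TZVP; the set assigned the saddle point to this reaction with a trained classifier and reports no path followed from it at a DFT level; bond orders and charges are ours, at B3LYP-D3(BJ)/def2-SVP on the data set's geometries. For the forward step the calculation gives a barrier of 92.1 kcal/mol in electronic energy at B3LYP-D3/TZVP in the gas phase (above the reactant as the data set optimised it on its own). Between the two sides it gives a reaction energy of 43.9 kcal/mol in electronic energy at B3LYP-D3/TZVP in the gas phase (between the molecules of the two sides, each as the data set optimised it on its own). For the back reaction it gives a 48.2 kcal/mol reverse barrier in electronic energy at B3LYP-D3/TZVP in the gas phase (above the product as the data set optimised it on its own).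

That leaves the guesses, one by one. On the height of the barrier, the blind forecast of 60.0 kcal/mol for the barrier in electronic energy at B3LYP-D3/TZVP in the gas phase (above the reactant as the data set optimised it on its own) came out 32.1 kcal/mol too low. On the character of the saddle point, the blind forecast that the transition state would be late does not hold: this is a central transition state. On the ring-closing bond, the blind forecast of 2.05 Å for C9-C5 at the transition state came out 0.15 Å too long, which counts as a hit. On the breaking bond to oxygen, the forecast of 2.00 Å for C9-O4 came out 0.16 Å too short.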